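`C[N-:6][N+:3]#[C:1]c1ccc(F)cc1.C[C:4]#[CH:5]>>C[n:6]1[n:3][c:1](-c2ccc(F)cc2)[cH:5][c:4]1C`

`C[N-:6][N+:3]#[C:1]C(F)(F)F.C[C:4]#[CH:5]>>C[n:6]1[n:3][c:1](C(F)(F)F)[cH:5][c:4]1C`

As drawn, from left to right, either reaction is a 1,3-dipolar cycloaddition of a nitrile imine to an alkyne.

What stays the same in both reactions is the alkyne and the three reacting atoms of the dipole. The 4-fluorophenyl member and the trifluoromethyl member each take propyne as partner: C5 is its terminal carbon, bearing hydrogen, and C4 is its internal carbon, bearing a methyl group. Each dipole is a chain of three atoms: C1 is triply bonded to N3, which carries the positive formal charge, and N3 is singly bonded to N6, which carries the negative formal charge and a methyl group. Two bonds form, C1-C5 and N6-C4, closing a ring. The triple bonds C1-N3 and C5-C4 of the drawing become ring bonds. The one group that is changed sits directly on C1, an atom that takes on a new bond: a 4-fluorophenyl group in one member, a trifluoromethyl group in the other. Each product is a pyrazole, a ring of five atoms. The ring runs N6, N3, C1, C5, C4 and back to N6, with methyl groups on N6 and C4, hydrogen on C5 and the changed group on C1.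

The two barriers have the same kind of zero: the separated molecules; no lower barrier is named where the two lie within 1.0 kcal/mol; the barriers are given at B3LYP-D3(BJ)/def2-SVP, in the gas phase, all of them; no structure is optimised anew for the other kind of energy: geometries and harmonic frequencies are those of B3LYP-D3(BJ)/def2-SVP; a free energy here means 298.15 K and an ideal gas at 1 atm for every molecule; at the saddle point the two molecules move as one: of two molecules' translation and rotation only one molecule's is left, and the free energy counts that loss where the electronic energy does not.

The 4-fluorophenyl member's barrier stands at 5.3 kcal/mol and the trifluoromethyl member's at 3.9 kcal/mol in electronic energy: the trifluoromethyl member has the lower barrier, by 1.4 kcal/mol.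

In free energy the calculation gives 17.5 kcal/mol for the 4-fluorophenyl member and 16.5 kcal/mol for the trifluoromethyl member; with 1.0 kcal/mol between the two, the barriers are too close to call.

From electronic energy to free energy the 4-fluorophenyl member's barrier moves by +12.2 kcal/mol and the trifluoromethyl member's by +12.6 kcal/mol: the gap (the trifluoromethyl member's barrier less the 4-fluorophenyl member's) goes from -1.4 kcal/mol to -1.0 kcal/mol and so moves by 0.4 kcal/mol.

Among 59 counted pairs that 82 reactions of the class form, 12.1 kcal/mol is the median size of a barrier's move and 0.5 kcal/mol that of a gap's; eight of ten gaps move by 0.8 kcal/mol or less; 28 of the pairs have a gap that is called in electronic energy: in free energy the order is kept in 20 of these, turned round in none and too close to call in 8; this pair is among those counted.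

If a further pair of this class is in question, the gap in free energy is usually found within 0.8 kcal/mol of the gap in electronic energy; a single barrier is another matter: its median move, 12.1 kcal/mol, is at least twice the gap's, 0.5 kcal/mol; these numbers are on the change of the kind of energy alone, not on how true the harmonic treatment is.

The gap of this pair moves by 0.4 kcal/mol, which lies within the 0.8 kcal/mol that covers eight cases of ten; the trifluoromethyl member has the lower barrier in electronic energy; in free energy the two are too close to call.

How often such an estimate holds was counted on some computed cases of the class; for further cases it may hold less often.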